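`C1COC([C:9]#[N+:6][S-:5])O1.Fc1cccc([CH:8]=[O:7])c1`

Note to self: start with what sits on the reacting atoms. In the nitrile sulfide, C9 carries a five-membered dioxolane ring, attached through the ring carbon between its two oxygens. C9 has a triple bond to N6, and N6 is bonded to S5; as drawn, N6 has the formal plus charge and S5 the formal minus. In the aldehyde, C8 carries one hydrogen and a benzene ring with fluorine meta to C8, and C8 has a double bond to O7. The reaction as drawn: `C1COC([C:9]#[N+:6][S-:5])O1.Fc1cccc([CH:8]=[O:7])c1>>Fc1cccc([C@H:8]2[C:9](C3OCCO3)=[N:6][S:5][O:7]2)c1`.

The step drawn here, read from left to right, is a 1,3-dipolar cycloaddition of a nitrile sulfide to a carbonyl group. This way round is one of two ways in which these two partners could add; calculation alone does not settle which way such partners take in an experiment.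

Now the bonds, reading left to right. The dipole supplies its two ends, C9 and S5, and the aldehyde supplies C8 and O7. Carbon joins carbon: C9-C8 forms. Sulfur joins oxygen: S5-O7 forms. C9-N6 is a triple bond on the left and a double bond on the right. C8-O7 drops to a single bond. New in the product `Fc1cccc([C@@H:8]2[O:7][S:5][N:6]=[C:9]2C2OCCO2)c1` is a five-membered ring made of C8, C9, N6, S5 and O7, with no formal charge on any atom. C8 now bears hydrogen, the fluorinated benzene ring, O7 and C9, and it is a stereocentre, drawn as one configuration. C9 bears the dioxolane ring and C8, with its double bond to N6. S5 sits between N6 and O7.

Both barriers count from the separated molecules, at B3LYP-D3(BJ)/def2-SVP, with geometries and harmonic frequencies of that level, as ideal gases at 298.15 K and 1 atm each; in this class two molecules meet at the saddle point. To reach a free energy of activation the electronic barrier is corrected for zero-point energy, for thermal enthalpy and, through minus the temperature times its change, for entropy. A barrier of 25.6 kcal/mol in free energy stands beside this step's electronic barrier of 11.3 kcal/mol: the correction is +14.3 kcal/mol. Taken alone the entropy term amounts to +13.9 kcal/mol; joining two freely moving molecules into one unit at the saddle point trades translation and rotation for vibration. Among 52 steps of this class the correction runs from +12.3 kcal/mol to +15.1 kcal/mol in four cases of five, with +13.8 kcal/mol as its median; the step told here lies inside that range. An estimate for a further step of the class: its electronic barrier and 13.8 kcal/mol on top, give or take 1.5 kcal/mol; at least four counted steps in five bear that out. This step's own sum, 25.1 kcal/mol, misses the computed 25.6 kcal/mol by 0.5 kcal/mol: inside the margin.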